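Let us put the two structures side by side on the board, `CC[CH2:6][C:2](N)=[O:3]` on the left and `CC[CH2:6][O+:3]=[C-:2]N` on the right, and begin where the forecaster began. The forecaster pictured an alkyl group shifting from one neighbour to the next within a single molecule. It reasoned that the migrating carbon would bridge the carbon-oxygen bond at the saddle point, partly attached at both termini.

What can we read off the drawings ourselves? In the reactant C6 is the methylene carbon of the propyl chain, and it is bonded to C2, the carbon that also carries the amino group and O3. In the product the same methylene carbon sits on O3, and C2 is drawn with a formal negative charge next to a formally positive O3. So C6-C2 breaks and C6-O3 forms, and the three reacting atoms make a ring of three at the transition state.

Now the forecaster's road to a barrier. The forecaster reasoned that strong bonding in the reactant is traded for weaker bonding and a divalent carbon in the product. It thought the amino and alkoxy groups on that carbon would soften the penalty, but that the product should remain a costly species. The forecaster assumed that the way back would ask for only a small extra climb, so that the forward barrier should be the cost of the product plus that increment. The forecaster judged that a primary propyl group would migrate without special help.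

On the look of the saddle point, the forecaster argued that so costly a step should have a transition state resembling the product. It expected the breaking bond to be largely gone and the forming bond to be substantially made. The forecaster thought that a bridging carbon should stand roughly equally distant from both termini, with the breaking bond expected to be somewhat the longer of the two.

That is the forecast; we turn to the calculation.

The data set of Grambow, Pattanaik and Green gives the saddle point and the energies at B97-D3/def2-mSVP: electronic energies with zero-point energy in the gas phase, each side as the set optimised it. Ours, at B3LYP-D3(BJ)/def2-SVP on the set's geometries, are the bond orders (Wiberg, IAO basis), the IAO charges and any energy named at that level. The set checked that the motion of the imaginary mode fits the bonds that change, and it reports no path followed down from the saddle point.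

We look at geometry before energy. The calculation gives C6-C2 measuring 1.53 Å in the reactant, and on the other side of the board C6-O3 measuring 1.44 Å in the product. Between these two pictures, the three-membered arrangement shows 1.83 Å for C6-O3 and 1.90 Å for C6-C2 at the transition state. The bond orders there come out as C6-O3 with a bond order of 0.45 and C6-C2 with a bond order of 0.47, and beside them we write C2-O3 with a bond order of 1.39. On how much of each change is made: C6-O3 stands at 45% of its change in bond order, and C6-C2 stands at 51% of its change in bond order. For the pair as a whole, the two forming and breaking bonds have made 48% of their change in bond order on average, and the calculation gives a synchronicity of 0.93 at the transition state.

The charges deserve a line on the board as well. For the carbon that bears the amino group the calculation gives 0.43 e on C2 in the reactant and 0.08 e on C2 at the transition state. For the migrating carbon it gives -0.28 e on C6 in the reactant and -0.06 e on C6 at the transition state.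

Now the energies. The calculation gives a reaction energy that comes to 51.2 kcal/mol. For the climb it gives a barrier above the reactant that comes to 96.9 kcal/mol. For the way back it gives a 45.7 kcal/mol reverse barrier above the product. At this level, that is higher than the small extra climb the forecaster assumed.

We go through the items one at a time. On the forming bond: the blind forecast of 1.85 Å for C6-O3 at the transition state came out 0.02 Å too long, which counts as a hit. On the breaking bond: the forecast of 2.05 Å for C6-C2 came out 0.15 Å too long, which counts as a hit. On the character of the saddle point: the blind forecast that the transition state would be late does not hold: this is a central transition state. On the height of the climb: the blind forecast of 71.0 kcal/mol for the barrier came out 25.9 kcal/mol too low.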